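`CC(C)/[CH:4]=[S+:8]/[O-:9].CC(C)(C)[C:6]#[CH:5]`

As drawn, the case is a simple one. Both members start from the same partner, `CC(C)/[CH:4]=[S+:8]/[O-:9]`, which carries an isopropyl group on C4, with S8 and O9 next along the chain. The other partner is a terminal alkyne, with a hydrogen on C5 and the varied group on C6: a tert-butyl group in `[CH:5]#[C:6]C(C)(C)C` and a 4-fluorophenyl group in `[CH:5]#[C:6]c1ccc(F)cc1`. C4-C6 forms at one end and O9-C5 forms at the other, so the reacting atoms close a ring of five atoms. C4-S8 drops to a single bond. C6-C5 is drawn as a triple bond in the alkyne and as a double bond in the product ring. The one change therefore sits directly on an atom that gains a bond.

The forecaster reasoned that the aryl ring would conjugate with the triple bond and narrow the frontier orbital gap. It expected charge or radical character at C6 to spread into that ring. The forecaster argued that a flat ring could turn aside from the incoming partner. The tert-butyl group was expected to offer no such delocalization. The forecaster reasoned that its quaternary carbon would stand exactly where C4 must arrive and would add a real cost to the transition state. The forecaster concluded that the 4-fluorophenyl member would have the clearly lower barrier, and it guessed a definite size for the gap.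

For what follows, energies are given in electronic energy at ωB97M-V/def2-TZVP//B3LYP-D3(BJ)/def2-SVP in the gas phase, unless something else is named, and a barrier is counted from the separated molecules. In the calculation, the barrier in electronic energy above the separated molecules at ωB97M-V/def2-TZVP//B3LYP-D3(BJ)/def2-SVP in the gas phase of the 4-fluorophenyl member lies 4.2 kcal/mol below that of the tert-butyl member. The blind forecast that the 4-fluorophenyl member would have the lower barrier holds: the barrier in electronic energy above the separated molecules at ωB97M-V/def2-TZVP//B3LYP-D3(BJ)/def2-SVP in the gas phase for the 4-fluorophenyl member, 21.7 kcal/mol, is lower than that for the tert-butyl member, 25.9 kcal/mol. On the size of the difference, the blind forecast of 3.5 kcal/mol for the gap by which the 4-fluorophenyl member would lie below the other, both barriers taken in electronic energy above the separated molecules at ωB97M-V/def2-TZVP//B3LYP-D3(BJ)/def2-SVP in the gas phase, came out 0.7 kcal/mol too small, which counts as a hit.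

The transition states are the next thing to examine, and the bond orders are of Wiberg's kind, in the IAO basis and the charges are IAO charges, at B3LYP-D3(BJ)/def2-SVP. The transition state is early in both members. The varied group stands on C6, the atom reached by C4-C6, and the partner bond to consider beside it is O9-C5, at the other end of the alkyne. At the transition state of the tert-butyl member, O9-C5 and C4-C6 are about equally far along. As a measure of how evenly the two bonds change across the pair, the synchronicity at the transition state of the tert-butyl member, 0.99, is larger than that at the transition state of the 4-fluorophenyl member, 0.88. The two members are about the same in the mean share of their change in bond order that the two forming bonds have made, the charge on C4, the charge on O9 and the charge on C6, all at the transition state.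

One atom does set the members apart. C5 carries the hydrogen of the alkyne, and the charge on C5 at the transition state of the 4-fluorophenyl member, -0.10 e, is more positive than that at the transition state of the tert-butyl member, -0.13 e.

Where the step ends is a separate question. The reaction energy in electronic energy between the separate, relaxed molecules of the two sides at ωB97M-V/def2-TZVP//B3LYP-D3(BJ)/def2-SVP in the gas phase for the tert-butyl member, -49.6 kcal/mol, is higher than that for the 4-fluorophenyl member, -52.1 kcal/mol.

For a second reading of the two barriers, the barrier in electronic energy above the separated molecules at B3LYP-D3(BJ)/def2-SVP in the gas phase for the 4-fluorophenyl member, 10.3 kcal/mol, is lower than that for the tert-butyl member, 14.9 kcal/mol.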